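`Clc1cccc([C:10]([CH:7]=[C:3]=[O:6])=[O:8])c1.CO[C:1]#[CH:9]>>CO[c:1]1[o:8][c:10](-c2cccc(Cl)c2)[cH:7][c:3](=[O:6])[cH:9]1`

`Clc1cccc([C:10]([CH:7]=[C:3]=[O:6])=[O:8])c1.C[C:1]#[CH:9]>>C[c:1]1[o:8][c:10](-c2cccc(Cl)c2)[cH:7][c:3](=[O:6])[cH:9]1`

The pair shown is made of two reactions of a single class: each time, from left to right as drawn, a [4+2] cycloaddition of an alpha-oxoketene with an alkyne to a 4H-pyran-4-one.

The single change between the two structures is the group on C1: a methoxy group, bonded through its oxygen, in the methoxy member, and a methyl group in the methyl member. The left-hand side of each reaction holds two molecules. One, common to both members, is the alpha-oxoketene `[O:6]=[C:3]=[CH:7][C:10](=[O:8])c1cccc(Cl)c1`: a meta-chlorophenyl ring is bonded to the ketone carbon C10, which carries O8; C10 is bonded to C7, which bears a hydrogen; and C7 is doubly bonded to the ketene carbon C3, which carries O6. The other is a terminal alkyne with C1 triply bonded to C9 and a hydrogen on C9: `[CH:9]#[C:1]OC` in the methoxy member, `[CH:9]#[C:1]C` in the methyl member. The right-hand side holds one molecule, `CO[c:1]1[cH:9][c:3](=[O:6])[cH:7][c:10](-c2cccc(Cl)c2)[o:8]1` in the methoxy member and `C[c:1]1[cH:9][c:3](=[O:6])[cH:7][c:10](-c2cccc(Cl)c2)[o:8]1` in the methyl member, each with a six-membered ring of C1, O8, C10, C7, C3 and C9. Two bonds are new, O8-C1 and C3-C9, and no link between two atoms is gone. O8-C10 and C7-C3 each drop to a single bond, C10-C7 rises to a double bond, and the triple bond C1-C9 becomes a double bond. The changed group stands directly on an atom whose bonds change: on the left-hand side on the alkyne carbon C1, on the right-hand side on the ring carbon C1, which is bonded to O8 and C9.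

Reactants and products keep the structures optimised at B3LYP-D3(BJ)/def2-SVP, at whichever level their energy is computed; lower means further towards the negative; at 1.0 kcal/mol or less apart, two reaction energies are too close to call; a reaction energy is, for both members, the difference between the separate, relaxed molecules of the two sides, left-hand side subtracted from right-hand side; neither the kind of energy nor the medium changes: each number is an electronic reaction energy in the gas phase.

At B3LYP/def2-SVP the methoxy member shows a reaction energy of -69.8 kcal/mol, the methyl member one of -57.8 kcal/mol: the methoxy member is lower in reaction energy by 12.0 kcal/mol.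

The methoxy member has a reaction energy of -75.8 kcal/mol at B3LYP-D3(BJ)/def2-SVP, the methyl member one of -63.7 kcal/mol: a difference of 12.1 kcal/mol, and the methoxy member lies lower.

The methyl member's reaction energy less the methoxy member's equals the energy of an exchange on paper, in which the methyl member's reaction runs forwards and the methoxy member's backwards.

From B3LYP/def2-SVP to B3LYP-D3(BJ)/def2-SVP, -6.0 kcal/mol is the shift of the methoxy member's reaction energy and -5.9 kcal/mol that of the methyl member's: the difference goes from +12.0 kcal/mol to +12.1 kcal/mol, a change of 0.1 kcal/mol.

The count for this class covers 335 pairs built from 231 reactions: the median sizes are 6.0 kcal/mol for the shift of a reaction energy and 0.3 kcal/mol for the change of a difference; in eight pairs out of ten the change stays at 0.9 kcal/mol or less; 229 pairs can be ranked at B3LYP/def2-SVP, and at B3LYP-D3(BJ)/def2-SVP the ranking is unchanged in 213, reversed in none and lost, as too close, in 16; this pair was itself counted for the class.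

On a further pair from this class, the difference at B3LYP/def2-SVP is kept as the estimate at B3LYP-D3(BJ)/def2-SVP, with 0.9 kcal/mol either way covering eight cases out of ten; the lower member stays the lower in 213 of 229 pairs that can be ranked; a difference changes by 0.3 kcal/mol in the median, a reaction energy on its own shifts by 6.0 kcal/mol: at least twice as much; the counts compare one setting with the other and give no verdict on either level.

The rule, applied to this pair, misses by 0.1 kcal/mol, within the 0.9 kcal/mol allowed; and the methoxy member keeps the lower reaction energy from B3LYP/def2-SVP to B3LYP-D3(BJ)/def2-SVP.

How often such an estimate holds was counted on some computed cases of the class; for further cases it may hold less often.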